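Start with what sits where on the two partners. In the nitrone `C/[N+:1]([O-:7])=[CH:5]/C1CC1`, nitrogen N1 carries a methyl group and the oxygen O7, and the carbon end C5 carries a cyclopropyl group and one hydrogen. In the terminal alkyne `c1cc(C[C:6]#[CH:3])co1`, the inner carbon C6 carries the furylmethyl group, a methylene leading to a furan ring, and the end carbon C3 carries only a hydrogen. O7 and C5 are the two ends that reach for the triple bond, and they can meet it two ways round.

One way round is `C/[N+:1]([O-:7])=[CH:5]/C1CC1.c1cc(C[C:6]#[CH:3])co1>>C[N:1]1[O:7][CH:3]=[C:6](Cc2ccoc2)[C@H:5]1C1CC1`. Here C5-C6 forms and O7-C3 forms, and this path goes by the name substituted carbon at carbon. The other way round is `C/[N+:1]([O-:7])=[CH:5]/C1CC1.c1cc(C[C:6]#[CH:3])co1>>C[N:1]1[O:7][C:6](Cc2ccoc2)=[CH:3][C@@H:5]1C1CC1`. Here C5-C3 forms and O7-C6 forms, and this path goes by the name substituted carbon at oxygen. On either path the C5-N1 double bond drops to a single bond, and the alkyne's triple bond ends up as a double bond. Both products are five-membered rings with nitrogen and oxygen bonded to each other.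

From the structures alone, the forecaster reasoned that neither partner was strongly polarised. It reasoned that the filled orbital of the nitrone and the empty orbital of the alkyne should govern the pairing. The forecaster expected the larger orbital coefficient on C3, and it expected C5 to bond there while O7 closed onto C6. With C5 bonding to C6, the cyclopropyl group would come into close contact with the furylmethyl group. On the rival path the cyclopropyl group would face only the hydrogen on C3, and the furylmethyl group would sit next to the small oxygen end. The forecaster expected that the substituted carbon at oxygen path would have the lower barrier.

What follows is electronic energy at ωB97M-V/def2-TZVP on geometries from B3LYP-D3(BJ)/def2-SVP in the gas phase, with each barrier counted from the separated molecules, wherever nothing else is named. On the barriers, the blind forecast that the substituted carbon at oxygen path would have the lower barrier does not hold: the barrier in electronic energy above the separated molecules at ωB97M-V/def2-TZVP//B3LYP-D3(BJ)/def2-SVP in the gas phase on the substituted carbon at carbon path, 12.9 kcal/mol, and that on the substituted carbon at oxygen path, 12.4 kcal/mol, are about the same.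

Now to the transition states, where the reacting atoms form a ring of five atoms on both paths. The charges are IAO charges and the bond orders are of Wiberg's kind, in the IAO basis, at B3LYP-D3(BJ)/def2-SVP. Looking at the two new bonds in turn, C5-C6 has made 33% of its change in bond order at the transition state of the substituted carbon at carbon path, and O7-C3 has made 31% of its change in bond order. C5-C6 and O7-C3 are about equally far along at the transition state of the substituted carbon at carbon path. The rival pair reads this way: C5-C3 has made 34% of its change in bond order at the transition state of the substituted carbon at oxygen path, and O7-C6 has made 29% of its change in bond order. As for the place of the saddle point along the way, the transition state is early in both paths.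

Back to the energies: the barrier in electronic energy above the separated molecules at ωB97M-V/def2-TZVP//B3LYP-D3(BJ)/def2-SVP in the gas phase of the substituted carbon at oxygen path and that of the substituted carbon at carbon path lie 0.5 kcal/mol apart, which counts as about the same. The substituted carbon at oxygen path and the substituted carbon at carbon path lie too close to name a winner.

What do the two transition states look like in their charges? Begin with the nitrone carbon: the charge on C5 at the transition state of the substituted carbon at carbon path, -0.03 e, and that at the transition state of the substituted carbon at oxygen path, -0.02 e, are about the same. The nitrone oxygen comes next: the charge on O7 at the transition state of the substituted carbon at carbon path, -0.43 e, is more positive than that at the transition state of the substituted carbon at oxygen path, -0.46 e. For the alkyne carbons, the calculation has -0.10 e on C6 at the transition state of the substituted carbon at carbon path and -0.17 e on C3. Those two carbons carry 0.03 e on C6 at the transition state of the substituted carbon at oxygen path and -0.29 e on C3.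

Beyond the transition states stand the two products, and the reaction energy in electronic energy between the separate, relaxed molecules of the two sides at ωB97M-V/def2-TZVP//B3LYP-D3(BJ)/def2-SVP in the gas phase on the substituted carbon at carbon path, -50.1 kcal/mol, is higher than that on the substituted carbon at oxygen path, -52.8 kcal/mol. One more look at the barriers: the barrier in electronic energy above the separated molecules at B3LYP-D3(BJ)/def2-SVP in the gas phase on the substituted carbon at carbon path, 7.9 kcal/mol, and that on the substituted carbon at oxygen path, 7.8 kcal/mol, are about the same.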